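In `CC/[N:7]=[CH:8]/[C:9]1=[C:3]([CH3:2])CCC1>>CC[NH:7]/[CH:8]=[C:9]1/CCC[C:3]1=[CH2:2]` one bond has to be made, H2-N7, and one has to be broken, H2-C2. H2 starts on the methyl carbon C2, which is attached to C3 of the five-membered ring. C3 is double-bonded to the ring carbon C9, C9 carries C8, and C8 is double-bonded to N7, which bears the ethyl group. H2 therefore has to pass from one end of this chain of atoms to the other.

The chain is rewritten in the same step: C2-C3 rises to a double bond, C3-C9 drops to a single bond, C9-C8 rises to a double bond and C8-N7 drops to a single bond. The step drawn here, read from left to right, is a [1,5] sigmatropic shift of hydrogen from a methyl group, cis to the imine carbon and facing the lone pair of nitrogen, to the nitrogen of a 1-azadiene, giving a dienamine.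

The saddle point and the minima on both sides of it were optimised at B3LYP-D3(BJ)/def2-SVP, and every further level named below is a single point on those geometries. How high is the barrier on the geometry's own level? The level is B3LYP-D3(BJ)/def2-SVP in the gas phase, the energies are given in electronic energy and a barrier is counted from the reactant at its lowest located minimum, unless something else is named. The step costs a barrier of 29.4 kcal/mol at B3LYP-D3(BJ)/def2-SVP in the gas phase, in electronic energy, above the reactant at its lowest located minimum.

What do the other levels give for this one saddle point? Taking the dispersion term away leaves a barrier of 30.7 kcal/mol at B3LYP/def2-SVP//B3LYP-D3(BJ)/def2-SVP in the gas phase, in electronic energy, above the reactant at its lowest located minimum. With the term restored and the basis set changed, the calculation arrives at a barrier of 31.9 kcal/mol at B3LYP-D3(BJ)/def2-TZVP//B3LYP-D3(BJ)/def2-SVP in the gas phase, in electronic energy, above the reactant at its lowest located minimum. Another functional on that basis set brings a barrier of 29.7 kcal/mol at PBE0-D3(BJ)/def2-TZVP//B3LYP-D3(BJ)/def2-SVP in the gas phase, in electronic energy, above the reactant at its lowest located minimum. The remaining level, with its own functional and basis set, yields a barrier of 32.9 kcal/mol at ωB97X-D/6-311+G(d,p)//B3LYP-D3(BJ)/def2-SVP in the gas phase, in electronic energy, above the reactant at its lowest located minimum.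

What separates the two minima in energy? The geometry's own level yields a 6.6 kcal/mol reaction energy at B3LYP-D3(BJ)/def2-SVP in the gas phase, in electronic energy, between the reactant and the product, each at its lowest located minimum. In the same order as before, next comes a 7.7 kcal/mol reaction energy at B3LYP/def2-SVP//B3LYP-D3(BJ)/def2-SVP in the gas phase, in electronic energy, between the reactant and the product, each at its lowest located minimum. Then there is a 7.5 kcal/mol reaction energy at B3LYP-D3(BJ)/def2-TZVP//B3LYP-D3(BJ)/def2-SVP in the gas phase, in electronic energy, between the reactant and the product, each at its lowest located minimum. The fourth level brings a 7.4 kcal/mol reaction energy at PBE0-D3(BJ)/def2-TZVP//B3LYP-D3(BJ)/def2-SVP in the gas phase, in electronic energy, between the reactant and the product, each at its lowest located minimum. The fifth yields a 7.5 kcal/mol reaction energy at ωB97X-D/6-311+G(d,p)//B3LYP-D3(BJ)/def2-SVP in the gas phase, in electronic energy, between the reactant and the product, each at its lowest located minimum.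

How far does each barrier stand from the one on the geometry's own level? The dispersion term comes first: at B3LYP-D3(BJ)/def2-SVP, in electronic energy, the D3(BJ) dispersion term lowers the barrier, counted from the reactant at its lowest located minimum, by 1.3 kcal/mol. For the change of basis set, from B3LYP-D3(BJ)/def2-SVP to B3LYP-D3(BJ)/def2-TZVP//B3LYP-D3(BJ)/def2-SVP the barrier, counted from the reactant at its lowest located minimum, rises by 2.5 kcal/mol; both barriers are in electronic energy in the gas phase. For the next level, from B3LYP-D3(BJ)/def2-SVP to PBE0-D3(BJ)/def2-TZVP//B3LYP-D3(BJ)/def2-SVP the barrier, counted from the reactant at its lowest located minimum, moves by 0.3 kcal/mol: the two values count as about the same; both barriers are in electronic energy in the gas phase. And for the remaining level, from B3LYP-D3(BJ)/def2-SVP to ωB97X-D/6-311+G(d,p)//B3LYP-D3(BJ)/def2-SVP the barrier, counted from the reactant at its lowest located minimum, rises by 3.5 kcal/mol; both barriers are in electronic energy in the gas phase.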